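Student: How does the carbonyl oxide `C/C(CCCN)=[O+]\[O-]` close to its three-membered ring, and how high is the climb?

Tutor: Let us begin with what the drawing shows. In `C/[C:1](CCCN)=[O+:7]\[O-:8]` the carbon C1 bears a methyl group and a chain of three methylene groups that ends in an amino group. C1 is drawn with a double bond to O7, which carries a formal positive charge, and O7 is bonded to the terminal oxygen O8, which carries a formal negative charge. In the product `C[C:1]1(CCCN)[O:8][O:7]1` the same two substituents still sit on C1, and both formal charges are gone. C1, O7 and O8 are now joined in a ring of three atoms, one carbon and two oxygens. The amino group at the end of the chain is drawn the same on both sides and takes no part in the bond changes.

Now the bonds. C1-O8 forms, and that is the one new bond. C1-O7 drops to a single bond. The oxygen-oxygen bond is drawn single on both sides.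

That leaves several things open. Where on the path does the transition state lie? How long is C1-O8 at the points along the way, and what is its bond order there? How high is the barrier? Does the path pause anywhere?

Two conventions are needed for what comes. For the bonding, the charges are IAO charges and the bond orders are of Wiberg's kind, in the IAO basis. For the energies, the level is B3LYP-D3(BJ)/def2-SVP in the gas phase and the energies are given in electronic energy, unless something else is named; a barrier is counted from the minimum at the reactant end of the path.

Take the shape of the path to start with: the path runs in one stage. As for the position of the saddle point, the transition state lies at 2% of the stretch of the path in which the bonds change, and judged by how far the bond changes have come, the transition state is early. For the height of the climb, the calculation finds a barrier of 22.1 kcal/mol in electronic energy above the minimum at the reactant end of the path at B3LYP-D3(BJ)/def2-SVP in the gas phase. A single-point energy on the same geometries yields a barrier of 20.0 kcal/mol in electronic energy above the minimum at the reactant end of the path at ωB97M-V/def2-TZVP//B3LYP-D3(BJ)/def2-SVP in the gas phase.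

Next we walk along the path toward the product and keep our eyes on the distance between C1 and the terminal oxygen O8, which is the contact that closes the ring. 23% into the stretch of the path in which the bonds change, the electronic energy at B3LYP-D3(BJ)/def2-SVP in the gas phase stands at 20.3 kcal/mol above the minimum at the reactant end of the path; C1-O8 is 1.92 Å long (bond order 0.48).

You may ask at which place the new bond reaches the midpoint of its change. In the computed bond orders, C1-O8 is half changed at 41% of the stretch of the path in which the bonds change.

What remains to look at is the product end of the stretch, where the three atoms stand close to their ring arrangement and the question is what length and bond order the new contact has there and where the energy stands. 94% into the stretch of the path in which the bonds change, the electronic energy at B3LYP-D3(BJ)/def2-SVP in the gas phase stands at 7.2 kcal/mol below the minimum at the reactant end of the path; C1-O8 is 1.50 Å long (bond order 0.87).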